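What happens along the path of the step `Br[C:3]([CH:9]=[C:10]=[O:2])=[O:1].[CH:6]#[CH:8]>>Br[c:3]1[cH:9][c:10](=[O:2])[cH:8][cH:6][o:1]1`, which bonds change, and how high is its barrier?

C3 carries the bromine and is doubly bonded to O1, so O1 is a carbonyl oxygen next to that halogen. C3 is also joined to C9, which bears one hydrogen. C9 is doubly bonded to C10, and C10 is doubly bonded to O2, so C10 is the central carbon of a ketene group in `[O:2]=[C:10]=[CH:9][C:3](=[O:1])Br`. The partner `[CH:6]#[CH:8]` has only hydrogen on its carbons C6 and C8, which are joined by a triple bond. Two bonds form, O1-C6 and C10-C8. The structure drawn for the result, `O=c1ccoc(Br)c1`, is a six-membered ring with the bromine still in place.

As drawn, from left to right, this step is a [4+2] cycloaddition of an alpha-oxoketene with an alkyne to a 4H-pyran-4-one.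

From these structures the forecaster reasoned that C10 was an intensely electrophilic centre. It thought that O1 was a weak nucleophile on an acid bromide carbon. The forecaster expected the pi system of the alkyne to be drawn toward C10, with C10-C8 advancing ahead of O1-C6. It reasoned that the bromine on C3 should make C10 still more electrophilic. The forecaster argued that orbitals in the plane of the ketene should ease the barrier, even with an unactivated alkyne. The forecaster judged that a strongly exothermic step should have a central transition state. It reasoned that O1-C6 would close past the saddle point, and that the path would run in two stages.

For the path itself, the level is B3LYP-D3(BJ)/def2-SVP in the gas phase and the energies are given in electronic energy, unless something else is named; a barrier is counted from the complex of the two partners. For the bonds, the charges are IAO charges and the bond orders are of Wiberg's kind, in the IAO basis.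

The pairs to watch are O1 with C6 and C10 with C8. 3% into the stretch of the path in which the bonds change, the electronic energy at B3LYP-D3(BJ)/def2-SVP in the gas phase stands at 12.6 kcal/mol above the complex of the two partners; O1-C6 is 2.42 Å long (bond order 0.04), C10-C8 is 2.43 Å long (0.09).

Where does the transition state lie? The transition state comes at 35% of the stretch of the path in which the bonds change. The blind forecast that the transition state would be central does not hold: judged by how far the bond changes have come at the transition state, 26% on average (under 40% early, over 60% late), the transition state is early; the per cent of the stretch says where it lies on the way, which is another measure. At the transition state, O1-C6 is less advanced than C10-C8.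

The climb to this saddle point comes out as a 26.6 kcal/mol barrier in electronic energy above the complex of the two partners at ωB97M-V/def2-TZVP//B3LYP-D3(BJ)/def2-SVP in the gas phase. Its counterpart on the path itself is a 19.8 kcal/mol barrier in electronic energy above the complex of the two partners at B3LYP-D3(BJ)/def2-SVP in the gas phase. The blind forecast of 20.0 kcal/mol for the barrier in electronic energy above the complex of the two partners at B3LYP-D3(BJ)/def2-SVP in the gas phase was 0.2 kcal/mol too high, which counts as a hit.

Do O1-C6 and C10-C8 change together or one after the other? The blind forecast that C10-C8 would change before O1-C6 along the path holds: along the path O1-C6 lags behind C10-C8. C10-C8 reaches half of its change at 44% of the stretch of the path in which the bonds change, while O1-C6 reaches half of its change at 61% of that stretch. Concerning the shape of the path, the blind forecast that the path would run in two stages does not hold: the path runs in one stage.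

O1-C6 and C10-C8 come up once more. 50% into the stretch of the path in which the bonds change, the electronic energy at B3LYP-D3(BJ)/def2-SVP in the gas phase stands at 15.3 kcal/mol above the complex of the two partners; O1-C6 is 2.09 Å long (bond order 0.36), C10-C8 is 1.81 Å long (0.64). The point at 50% of that stretch is not the path's end: its energy stands 63.7 kcal/mol above the minimum at the product end of the path. The step has a reaction energy in electronic energy between the minima at the two ends of the path at B3LYP-D3(BJ)/def2-SVP in the gas phase that comes to -48.4 kcal/mol.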